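`Oc1c(cc(cc1)/C=C/c1[n:12][n:2](-[c:4]2[cH:7]cc(c[c:5]2[Cl:6])Cl)[c:3](/[CH:9]=[CH:1]/c2cc(OC)c(O)cc2)[cH:8]1)OC`

Have a look at the rings first. The centre of this molecule is a pyrazole ring, and its N2 carries a dichlorophenyl ring through the single bond N2-C4. From C3 of the pyrazole, and from the ring carbon on the far side of N12, vinyl arms run out to phenol rings bearing a methoxy group. Here is the drawing: `Oc1c(cc(cc1)/C=C/c1[n:12][n:2](-[c:4]2[cH:7]cc(c[c:5]2[Cl:6])Cl)[c:3](/[CH:9]=[CH:1]/c2cc(OC)c(O)cc2)[cH:8]1)OC`

What happens here is the passage of two joined aromatic rings through a common plane. The axis of that turn is N2-C4, the bond to keep your eye on. Of the four atoms beside the axis, N12 is bare, C3 bears an alkene or imine carbon, C7 bears a hydrogen and C5 bears a chlorine. At the top of the barrier C3 faces C7 and N12 faces C5. A neural network potential named OrbMol v2 provided both energies and geometries.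

Working from the drawing alone, the forecaster judged that conjugation across N2-C4 was weak and that sterics would decide the shape. The forecaster pictured the rings strongly twisted at the start, with Cl6 sitting toward N12 and away from the vinyl arm, since the chlorine and that arm could not both lie near the plane, while some residual conjugation held the pair short of a full right angle. The flat form on this path put the chlorine against N12, which looked like the easier passage, yet it still carried a price on each side: Cl6 pressed on the N12 lone pair, and H7 crowded C9 and H9. Relief seemed available, as the angles at N2 and C4 could splay, the vinyl arm could turn a little, and regained conjugation between the rings would repay some of the cost. The phenolic arms looked too remote to matter. The forecaster settled on a moderate barrier, well below that of the opposite passage, where chlorine would meet the vinyl arm.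

The potential imitates ωB97M-V in def2-TZVPD. Every figure below comes from that source. The zero is the first minimum, in gas-phase electronic energy. The calculated path crosses a barrier of 11.8 kcal/mol. A single initial conformer stands behind the barrier. The guess of 7.0 kcal/mol for the barrier ended up 4.8 kcal/mol too low. The end lies at 0.0 kcal/mol against the start, which counts as level.

Now the geometry. The angle between the two ring planes moves from about 65° through 6° at the top of the barrier to about 65°. For the twist at the start the forecast came to 60°, about 5° too narrow. The dihedral angle C3-N2-C4-C5 measures 172° at the top of the barrier. Where C3 passes C7, the nearest approach is H9···H7 at 2.00 Å. At the top of the barrier, where N12 meets C5, N12···Cl6 is down to 2.83 Å. N2-C4 stays at 1.42 Å throughout, and the angle N2-C4-C7 stays at 119° throughout. The group joined through C3-C9 turns as well. The passage with C3 facing C5 was not computed.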